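`CC(C)/[CH:9]=[S+:7]/[O-:2].Brc1ccc([CH:3]=[CH2:8])cc1>>CC(C)[C@@H:9]1[S:7][O:2][C@@H:3](c2ccc(Br)cc2)[CH2:8]1`

`CC(C)/[CH:9]=[S+:7]/[O-:2].C1CC([CH:3]=[CH2:8])C1>>CC(C)[C@@H:9]1[S:7][O:2][C@@H:3](C2CCC2)[CH2:8]1`

One class holds both reactions shown: taken from left to right as drawn, either one is a 1,3-dipolar cycloaddition of a sulfine (a thiocarbonyl oxide) to an alkene.

The single change between the two reactions is the group on C3: a 4-bromophenyl group in the 4-bromophenyl member, a cyclobutyl group in the cyclobutyl member. The left-hand side of each reaction holds two molecules. One is the sulfine, common to both members: C9 carries an isopropyl group and a hydrogen and is doubly bonded to S7, and S7, drawn with a positive formal charge, is bonded to O2, drawn with a negative one. The other is an alkene in which C3 is doubly bonded to the methylene end C8. The right-hand side of each reaction holds one molecule, free of formal charges, with a five-membered ring that runs from C9 through S7, O2, C3 and C8 back to C9. Two bonds are new on that side: C9-C8 and O2-C3. C9-S7 drops to a single bond, and so does C8-C3. No two atoms bonded on the left-hand side are parted on the right-hand side. In the 4-bromophenyl member, C3 bears a benzene ring whose bromine stands on the ring carbon opposite the point of attachment. In the cyclobutyl member, C3 bears a four-membered carbon ring, attached through one of its ring carbons. On both sides of both reactions, the changed group stands directly on C3, one of the atoms whose bonds change.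

Either member's reaction energy is a difference between the separate, relaxed molecules of the two sides: right-hand side less left-hand side; the same structures, those optimised in the gas phase, are used in both media; the level B3LYP-D3(BJ)/def2-SVP and electronic energy are common to the four reaction energies; lower means further towards the negative; at 1.0 kcal/mol or less apart, two reaction energies are too close to call. The reaction energies in the gas phase are -43.7 kcal/mol (the 4-bromophenyl member) and -46.8 kcal/mol (the cyclobutyl member); the two differ by 3.1 kcal/mol, with the cyclobutyl member the lower. In a conductor-like polarizable continuum model of acetonitrile, -40.5 kcal/mol is computed as the reaction energy of the 4-bromophenyl member, -43.6 kcal/mol as that of the cyclobutyl member, so that the cyclobutyl member lies 3.1 kcal/mol lower. On paper, the cyclobutyl member's reaction forwards and the 4-bromophenyl member's backwards add up to an exchange, whose energy is the cyclobutyl member's reaction energy less the 4-bromophenyl member's. Between the gas phase and the conductor-like model of acetonitrile the shifts in reaction energy are +3.2 kcal/mol for the 4-bromophenyl member, +3.2 kcal/mol for the cyclobutyl member: the difference stays at -3.1 kcal/mol, the same to the tenth. For 480 pairs from 376 reactions of the class, a reaction energy shifts by 3.4 kcal/mol in the median, a difference by 0.6 kcal/mol (sizes only); eight in ten differences change by 1.1 kcal/mol at most; of 374 pairs with a lower member in the gas phase, that member is still the lower in the conductor-like model of acetonitrile in 338, the other one in none, and the call is too close in 36; this pair is part of that count. If the pair is a new one of this class, take the difference as it stands in the gas phase and use that value in the conductor-like model of acetonitrile: eight pairs out of ten stay within 1.1 kcal/mol; the lower member stays the lower in 338 of 374 pairs that can be ranked; single reaction energies are shifted at least twice as much, 3.4 kcal/mol against 0.6 kcal/mol in the median; the counts compare one setting with the other and give no verdict on the continuum model. In this pair the difference is the same to the tenth at both settings, within the rule's 1.1 kcal/mol; in the gas phase as in the conductor-like model of acetonitrile, the lower reaction energy belongs to the cyclobutyl member.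

How often such an estimate holds was counted on some computed cases of the class; for further cases it may hold less often.

A basis as small as def2-SVP describes oxidised sulfur poorly. On the same geometries the more reliable ωB97M-V/def2-TZVP gives gas-phase reaction energies of -35.7 kcal/mol for the 4-bromophenyl member and -37.9 kcal/mol for the cyclobutyl member.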